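Picture yourself handed two drawings and nothing else. The forecaster thought at once of what the starting ring would have to give up. It reasoned that the delocalized five-membered ring would have to be destroyed. It also reasoned that the small ring with its endocyclic double bond should be costly to build. We will follow that reasoning, but let us read the drawings ourselves for a moment.

The reactant is `C[c:6]1[n:3][cH:2][c:1](C)[nH:4]1`, a five-membered ring with two nitrogens, and the product is `[H]/[N:4]=[C:1](\C)[CH:2]1[N:3]=[C:6]1C`. What has to happen? C6 carries a methyl group and sits between N3 and N4. The bond N4-C6 breaks, and the bond C6-C2 forms across the ring. N3 stays attached to both C6 and C2, so a three-membered ring closes. C1, with its own methyl group, ends up outside that ring, and N4-C1 rises to a double bond. The reacting atoms at the transition state form a ring of four atoms.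

Now back to the forecaster. It argued that the two methyl groups could not make up for what the ring gives up. The forecaster judged that a shift of carbon across the ring should also be electronically unfavourable, and it expected both partial bonds to C6 to be long. From all this it expected a very high barrier. What about the position of the transition state? The forecaster reasoned that the product should lie high above the reactant, so it expected a late transition state. For the geometry it pictured C6 hovering between N4 and C2. The new carbon-carbon contact was expected to be beyond a normal single bond, and the forecaster thought the breaking bond would be stretched beyond its ring value but not yet severed.

Now to the calculation, geometry before anything else. The saddle point it finds has a single imaginary frequency of 697i cm-1, and it shows lengths of 1.90 Å for C6-C2 and 2.16 Å for N4-C6 at the transition state. For scale, the calculation gives an N4-C6 distance of 1.37 Å at the reactant end of the path, and it gives a C6-C2 distance of 1.46 Å at the product end of the path.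

How far have the two bonds come? A word on terms: the bond orders are of Wiberg's kind, in the IAO basis and the charges are IAO charges. At the saddle point N4-C6 has made 77% of its change in bond order at the transition state, while C6-C2 has made 40% of its change in bond order. On the sequence, along the path C6-C2 lags behind N4-C6, and along the path the bonds change in one stage. Where does the charge go? On the departing nitrogen the calculation gives a charge of -0.24 e on N4 at the reactant end of the path and a charge of -0.53 e on N4 at the transition state.

Now you need energies, and a convention for them: energies are given in electronic energy at B3LYP-D3(BJ)/def2-SVP in the gas phase, unless something else is named, and a barrier is counted from the minimum at the reactant end of the path. How high is the climb? The calculation gives a 101.7 kcal/mol barrier in electronic energy above the minimum at the reactant end of the path at B3LYP-D3(BJ)/def2-SVP in the gas phase. Between the two ends it gives a reaction energy of 56.1 kcal/mol in electronic energy between the minima at the two ends of the path at B3LYP-D3(BJ)/def2-SVP in the gas phase.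

That leaves the verdicts, one item at a time. On the barrier: the blind forecast of 82.0 kcal/mol for the barrier in electronic energy above the minimum at the reactant end of the path at B3LYP-D3(BJ)/def2-SVP in the gas phase came out 19.7 kcal/mol too low. On the position along the path: the blind forecast that the transition state would be late does not hold: the transition state is central. On the forming bond: the blind forecast of 1.90 Å for C6-C2 at the transition state came out exactly right, which counts as a hit. On the breaking bond: the forecast of 1.95 Å for N4-C6 came out 0.21 Å too short.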